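What sits on and next to the reacting atoms of `C[Si](C)(C)[C:1]1=[CH:5][CH2:6]C[CH2:3]1>>C[Si](C)(C)[C:1]1=[CH:3]C[CH:6]=[CH:5]1.[H][H]`?

As drawn, from left to right, this step is a loss of dihydrogen from a five-membered ring (a 1,4-elimination across the ring).

The two carbons that lose hydrogen are C3 and C6, and each is a ring methylene carbon. C3 is bonded to C1, which bears the trimethylsilyl group. C6 is bonded to C5, which bears one hydrogen. One further methylene carbon, unlabelled, links C3 and C6.

Which molecules stand on the two sides? On the left stands one molecule, a five-membered ring with a trimethylsilyl group and one double bond. That double bond joins C1 and C5. On the right stand two molecules: dihydrogen and a silylated five-membered ring with two double bonds.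

Which bonds are gone and which are new? H6-C6 and C3-H3 break, and H6-H3 forms. C6-C5 rises to a double bond, C1-C3 rises to a double bond, and C5-C1 drops to a single bond.

The comparison is of electronic energies in the gas phase; each reaction energy is taken between the separate, relaxed molecules of the two sides; the geometries come from B3LYP-D3(BJ)/def2-SVP and stay the same at both levels.

This step's reaction energy reads 31.1 kcal/mol at B3LYP/def2-SVP and 32.6 kcal/mol at B3LYP-D3(BJ)/def2-SVP; the shift is +1.5 kcal/mol.

For this class (210 counted steps), the same change of level shifts the reaction energy by +1.7 kcal/mol in the median, by +1.4 kcal/mol to +2.1 kcal/mol in eight of ten; among those counted, this step lies inside that span.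

On a further step of the class, the estimate of the reaction energy at B3LYP-D3(BJ)/def2-SVP is the value at B3LYP/def2-SVP plus 1.7 kcal/mol; the margin is 0.4 kcal/mol, that span's farthest reach from its median; the margin is on the shift between the two levels alone, not on how accurate either level is.

For this step the rule yields 31.1 kcal/mol plus 1.7 kcal/mol, that is 32.8 kcal/mol, against 32.6 kcal/mol at B3LYP-D3(BJ)/def2-SVP; 0.2 kcal/mol apart, inside the margin.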